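`C/[C:5](O)=[C:6](N)/[CH:4]=[CH:7]/N`

Which bonds have to be made and broken between C5, C6, C4 and C7 when `C/[C:5](O)=[C:6](N)/[CH:4]=[CH:7]/N>>C[C:5]1(O)[CH:7](N)[CH:4]=[C:6]1N` runs?

In this step a carbon-carbon bond forms, a carbon-carbon single bond becomes a double bond and two carbon-carbon double bonds become single bonds; the steps of its class, steps that start from one molecule, taken from a public data set and computed anew, all share this pattern of bonds between the same elements. Of a structure only the changing bonds, and which of them have an atom in common, decide on membership; 10 non-hydrogen atoms is the largest member's size.

C5-C7 is the one bond to be made, and it joins the two ends of a chain. No bond is broken outright: C5-C6 drops to a single bond, C4-C7 drops to a single bond, and C6-C4 rises to a double bond, all in the same step. The reactant is an open-chain conjugated diene of four carbons in the order C5, C6, C4, C7, with a double bond at each end of that chain and a single bond between them. C5, at one end, bears a methyl group and a hydroxyl group. C6 bears an amino group, and C7, at the other end, bears a second amino group and one hydrogen. C4 bears one hydrogen. The molecule has no ring and reacts alone, with no partner: both ends of the new bond belong to the same chain. At the saddle point the reacting atoms form a ring of four atoms. The product is a cyclobutene, a ring of four carbons whose one double bond lies between C6 and C4. C5 and C7 are now saturated ring carbons.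

Electronic energies in the gas phase, barriers from the minimum at the reactant end of the path; both levels on geometries from B3LYP-D3(BJ)/def2-SVP. This step's barrier reads 39.7 kcal/mol at M06-2X/def2-TZVP and 38.5 kcal/mol at ωB97M-V/def2-TZVP, a move by -1.2 kcal/mol. Of its class 388 steps are computed alike: for them that move has a median of -1.5 kcal/mol, and eight of ten lie between -1.9 kcal/mol and -1.1 kcal/mol: this step lies inside that span. The barrier at M06-2X/def2-TZVP with the class's median added came within 0.4 kcal/mol of the barrier at ωB97M-V/def2-TZVP in eight of ten or more of these steps: allow for as much on a next step of the class. Taken as it is, this step's barrier at M06-2X/def2-TZVP misses the one at ωB97M-V/def2-TZVP by 1.2 kcal/mol; with the median added the sum reads 38.2 kcal/mol and misses by 0.3 kcal/mol: within the allowance. The 388 steps counted include this step.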